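Notes to self on the ring closure of `Clc1ccccc1/[CH:8]=[CH:6]/[CH:5]=[CH:4]\[CH:1]=[CH2:7]` to `Clc1ccccc1[C@H:8]1[CH2:7][CH:1]=[CH:4][CH:5]=[CH:6]1`. Start with what is drawn. The chain of reacting carbons runs C7, C1, C4, C5, C6, C8. C7 is a bare methylene end. C8 at the other end carries the chlorophenyl ring, with the chlorine on the ring carbon next to the point of attachment. The double bond in the middle, C4-C5, is drawn cis, and the one next to the aryl group, C6-C8, is drawn trans. In the product C7 and C8 are joined, so a six-membered ring is there, and C8 is a stereocentre.

Bond bookkeeping from the drawings: C7-C8 forms. C7-C1 drops to a single bond, C4-C5 drops to a single bond, and C6-C8 drops to a single bond. C1-C4 rises to a double bond and C5-C6 rises to a double bond.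

What would one expect with no computer at hand? The forecaster reasoned that six electrons would shift around the carbon array in a single motion with no intermediate. It reasoned that the two chain ends should still be well apart at the saddle point and that the chain bonds should be only partly altered there. The forecaster thought the product would be the more stable side, which should pull the saddle point toward the reactant. The forecaster argued that C8 would give up some conjugation with the aryl ring on closing, which should add to the cost. It thought the chlorine would matter little to the forming bond.

Conventions before any number: energies are given in electronic energy at B3LYP-D3(BJ)/def2-SVP in the gas phase, unless something else is named, and a barrier is counted from the minimum at the reactant end of the path. Also, by bond order is meant the Wiberg bond order in the IAO basis, by charge the IAO charge.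

Now along the path, watching the gap between the two chain ends. On the way up, at 27% of the stretch of the path in which the bonds change the electronic energy at B3LYP-D3(BJ)/def2-SVP in the gas phase is 15.4 kcal/mol above the minimum at the reactant end of the path, with C7-C8 at 2.47 Å (bond order 0.19). Where is the top? The calculation answers that the transition state lies at 45% of the stretch of the path in which the bonds change. About that location, the blind forecast that the transition state would be early holds: judged by how far the bond changes have come, the transition state is early.

Next thing to look at is the same pair of atoms on the far side of the top. There at 77% of the stretch of the path in which the bonds change the electronic energy at B3LYP-D3(BJ)/def2-SVP in the gas phase is 6.4 kcal/mol above the minimum at the reactant end of the path, with C7-C8 at 1.92 Å (bond order 0.81). On the course of the bond changes, the blind forecast that the path would run in one stage holds: along the path the bonds change in one stage.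

How high is the climb? The path itself shows a barrier of 17.9 kcal/mol in electronic energy above the minimum at the reactant end of the path at B3LYP-D3(BJ)/def2-SVP in the gas phase. A single-point energy on the same geometries yields a barrier of 20.3 kcal/mol in electronic energy above the minimum at the reactant end of the path at ωB97M-V/def2-TZVP//B3LYP-D3(BJ)/def2-SVP in the gas phase. The blind forecast of 29.0 kcal/mol for the barrier in electronic energy above the minimum at the reactant end of the path at B3LYP-D3(BJ)/def2-SVP in the gas phase came out 11.1 kcal/mol too high.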